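Question: what barrier and what transition state belong to the step `CC(=O)[C:2]1=[C:9](Cl)[C:8](=O)[C:7](=[O:5])[N:1]1C>>CC(=O)/[C:2]([C:9](Cl)=[C:8]=O)=[N:1]\C.[C-:7]#[O+:5]`?

The forecaster thought at sight of the structures that C7 would part with both of its ring bonds at once. The step drawn here, read from left to right, is a loss of carbon monoxide from a pyrrole-2,3-dione to an imidoylketene.

The drawn structures fix the bookkeeping. The ring of `CC(=O)[C:2]1=[C:9](Cl)[C:8](=O)[C:7](=[O:5])[N:1]1C` has five atoms: N1, C2, C9, C8 and C7. C2 carries the acetyl group, C9 the chlorine and N1 the methyl group, while C7 and C8 each carry a carbonyl oxygen. N1-C7 and C7-C8 break, and C7 leaves with O5 as `[C-]#[O+]`. The remaining chain is `C/[N:1]=[C:2](\C(C)=O)[C:9](Cl)=[C:8]=O`. In that chain N1-C2 rises to a double bond, C9-C2 drops to a single bond and C8-C9 rises to a double bond.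

The forecaster pictured the link between the two carbonyl carbons as the weakest in the ring, and it expected C7-C8 to stretch furthest. The forecaster judged N1-C7 to be an amide bond with partial double-bond character, and it expected that bond to resist breaking. It expected N1-C7 to let go only once C8 had largely separated. At the transition state, C7-C8 should be clearly broken and N1-C7 should be only somewhat stretched. The forecaster assumed that a rigid cyclic dione would need heating to give up carbon monoxide, and it inferred its barrier from that. The forecaster reasoned that the step would cost energy and that one bond would be largely gone at the saddle point, and it concluded that the transition state would be central.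

Energy is the first matter to settle. From here on, the setting, unless another is named: electronic energy, ωB97M-V/def2-TZVP//B3LYP-D3(BJ)/def2-SVP, the gas phase, with a barrier measured from the reactant at its lowest located minimum. The two sides of the step differ by a 34.5 kcal/mol reaction energy between the separate, relaxed molecules of the two sides, in electronic energy at ωB97M-V/def2-TZVP//B3LYP-D3(BJ)/def2-SVP in the gas phase. The climb to the saddle point is the next question. One set of structures, the saddle point and the minima on both sides as optimised at B3LYP-D3(BJ)/def2-SVP, gives a barrier in electronic energy above the reactant at its lowest located minimum in the gas phase of 50.8 kcal/mol at B3LYP-D3(BJ)/def2-SVP, 47.3 kcal/mol at M06-2X/6-311+G(d,p), 51.1 kcal/mol at M06-2X/6-31G(d), 47.7 kcal/mol at M06-2X/def2-TZVP and 46.5 kcal/mol at ωB97M-V/def2-TZVP. The blind forecast of 38.0 kcal/mol for the barrier in electronic energy above the reactant at its lowest located minimum at ωB97M-V/def2-TZVP//B3LYP-D3(BJ)/def2-SVP in the gas phase proved 8.5 kcal/mol too low.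

The medium comes next. At B3LYP-D3(BJ)/def2-SVP, in electronic energy, a conductor-like polarizable continuum model of toluene in place of the gas phase raises the barrier, counted from the reactant at its lowest located minimum, by 1.8 kcal/mol, and at B3LYP-D3(BJ)/def2-SVP, in electronic energy, the SMD (solvation model based on density) continuum model of toluene in place of the gas phase raises the barrier, counted from the reactant at its lowest located minimum, by 3.5 kcal/mol. At B3LYP-D3(BJ)/def2-SVP, in electronic energy, a conductor-like polarizable continuum model of acetonitrile in place of the gas phase raises the barrier, counted from the reactant at its lowest located minimum, by 3.3 kcal/mol, and at B3LYP-D3(BJ)/def2-SVP, in electronic energy, the SMD (solvation model based on density) continuum model of acetonitrile in place of the gas phase raises the barrier, counted from the reactant at its lowest located minimum, by 5.1 kcal/mol.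

Now the geometry, one breaking bond at a time. The optimised structures have an N1-C7 distance of 1.39 Å at the reactant end of the path and an N1-C7 distance of 2.18 Å at the transition state. The forecast of 1.70 Å for N1-C7 proved 0.48 Å too short. The other ring bond of C7 runs from a C7-C8 distance of 1.56 Å at the reactant end of the path to a C7-C8 distance of 2.33 Å at the transition state. The forecast of 2.05 Å for C7-C8 proved 0.28 Å too short.

The electronic side of the step remains, and the charges are IAO charges and the bond orders are of Wiberg's kind, in the IAO basis, at B3LYP-D3(BJ)/def2-SVP. The two breaking bonds stand at an N1-C7 bond order of 0.25 at the transition state and a C7-C8 bond order of 0.20. The departing fragment has a C7-O5 bond order of 2.37. Along the remaining chain stand an N1-C2 bond order of 1.73, a C8-C9 bond order of 1.49 and a C9-C2 bond order of 1.12.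

The charges on the three atoms at the breaking bonds can be read in pairs. N1 runs from a charge of -0.15 e on N1 at the reactant end of the path to a charge of -0.23 e on N1 at the transition state. C7 runs from a charge of 0.37 e on C7 at the reactant end of the path to a charge of 0.18 e on C7 at the transition state. C8 runs from a charge of 0.31 e on C8 at the reactant end of the path to a charge of 0.44 e on C8 at the transition state.

What remains is the look of the saddle point. The path runs in one stage. N1-C7 has covered 80% of the way to its product bond order at the transition state, and C7-C8 has covered 77% of the way to its product bond order. On average the two breaking bonds stand at 78% of their change in bond order, with a synchronicity of 0.98 at the transition state. The guess that N1-C7 would let go only once C8 had largely separated does not hold, as the two bonds break nearly in step. The blind forecast that the transition state would be central does not hold: this is a late transition state.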